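`C[CH:6]=[N+:2]=[N-:9].C[C:5]1=[CH:3]C1`

Let us begin with the ring of five atoms in which the bonds change: C6, N2 and N9 from one molecule, C5 and C3 from the other. Write out the whole reaction so that you have the labels in front of you: `C[CH:6]=[N+:2]=[N-:9].C[C:5]1=[CH:3]C1>>C[C@@H:6]1[N:2]=[N:9][C@:5]2(C)C[C@H:3]12`.

The three-atom chain belongs to `C[CH:6]=[N+:2]=[N-:9]`. C6 carries a methyl group and a hydrogen, N2 bears the formal positive charge, and the terminal N9 bears the negative one. The two carbons belong to `C[C:5]1=[CH:3]C1`, a ring of three carbons with its double bond between C5 and C3. C5 carries a methyl group, C3 a hydrogen.

What has to happen to reach `C[C@@H:6]1[N:2]=[N:9][C@:5]2(C)C[C@H:3]12`? Two bonds form: C6-C3 closes at one end of the chain, and N9-C5 closes at the other. Within the partners, C6-N2 drops to a single bond, and C3-C5 drops to a single bond as well. The small carbon ring stays intact, so the product has two rings that share the C3-C5 edge.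

That leaves you with questions. How many stages does the path have? Where on it does the transition state lie? How high is the barrier? And how far has each of the two new bonds come at a given point?

Two conventions, then we walk. On bonding, by bond order is meant the Wiberg bond order in the IAO basis. On energies, unless something else is named, an energy here is an electronic energy at B3LYP-D3(BJ)/def2-SVP in the gas phase, and a barrier is counted from the complex of the two partners.

Start at the reactant end and look at the two gaps that are to close. In the calculation, 1% into the stretch of the path in which the bonds change, the electronic energy at B3LYP-D3(BJ)/def2-SVP in the gas phase stands at 5.6 kcal/mol above the complex of the two partners; C6-C3 is 2.65 Å long (bond order 0.06), N9-C5 is 2.68 Å long (0.05).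

Now to the top. Where is it? As computed, the transition state comes at 28% of the stretch of the path in which the bonds change, and judged by how far the bond changes have come, the transition state is early. How high is it? The path's own summit stands for a 10.9 kcal/mol barrier in electronic energy above the complex of the two partners at B3LYP-D3(BJ)/def2-SVP in the gas phase. A second treatment of the same geometries yields a 12.9 kcal/mol barrier in electronic energy above the complex of the two partners at ωB97M-V/def2-TZVP//B3LYP-D3(BJ)/def2-SVP in the gas phase.

Is there any stop between the summit and the product? For the profile as a whole, the path runs in one stage.

What about the two new bonds, each taken by itself? Along the path, C6-C3 is half changed at 42% of the stretch of the path in which the bonds change, and N9-C5 is half changed at 51% of that stretch.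

Go on past the summit, then, and look once again at the same two distances and at their bond orders. Keep an eye on the energy too. The optimised path has this to show you: 49% into the stretch of the path in which the bonds change, the electronic energy at B3LYP-D3(BJ)/def2-SVP in the gas phase stands at 2.0 kcal/mol above the complex of the two partners; C6-C3 is 2.03 Å long (bond order 0.62), N9-C5 is 2.20 Å long (0.47).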